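Student: How high is the barrier when this nitrile oxide adds to the alkene, and where on the path does the transition state lie?

Tutor: Let us start at the reactant end, with the nitrile oxide `[O-][N+]#Cc1cccs1` and the alkene `C=CCOC`. With every reacting atom labelled, the step reads `c1csc([C:9]#[N+:8][O-:2])c1.COC[CH:6]=[CH2:1]>>COC[C@H:6]1[O:2][N:8]=[C:9](c2cccs2)[CH2:1]1`.

As drawn, from left to right, this step is a 1,3-dipolar cycloaddition of a nitrile oxide to an alkene.

Now read the left-hand side slowly. In the nitrile oxide, C9 carries the thiophene ring and is joined by a triple bond to N8. N8 bears a formal positive charge and is bonded to O2, which bears a formal negative charge. In the alkene, C1 is the methylene end of the double bond. C6 is the other end, the carbon that carries the methoxymethyl group.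

Now compare the right-hand side. Two bonds form, C9-C1 and O2-C6. These join the chain C9, N8, O2 to the pair C1, C6, so a five-membered ring appears in the drawing. C1-C6 drops to a single bond. C9-N8 is drawn triple on the left and double on the right. The thiophene ring stays on C9, the methoxymethyl group stays on C6, and O2 stays bonded to N8.

Two conventions are needed for the numbers. To begin with, what follows is electronic energy at B3LYP-D3(BJ)/def2-SVP in the gas phase, with each barrier counted from the complex of the two partners, wherever nothing else is named. Likewise, by bond order is meant the Wiberg bond order in the IAO basis, by charge the IAO charge.

The atoms to look at are C9 and C1, and O2 and C6: at 2% of the stretch of the path in which the bonds change, the electronic energy at B3LYP-D3(BJ)/def2-SVP in the gas phase is 11.1 kcal/mol above the complex of the two partners, with C9-C1 at 2.55 Å (bond order 0.06), O2-C6 at 2.66 Å (0.05).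

Where does the transition state lie? The transition state is reached at 32% of the stretch of the path in which the bonds change.

How far have the bond changes come at that point? Judged by how far the bond changes have come at the transition state, 27% on average (under 40% early, over 60% late), the transition state is early; the per cent of the stretch says where it lies on the way, which is another measure.

How high is that saddle point? In the calculation, the climb comes out as a barrier of 16.8 kcal/mol at B3LYP-D3(BJ)/def2-SVP in the gas phase, in electronic energy, above the complex of the two partners. Beside it stands a barrier of 19.0 kcal/mol at ωB97M-V/def2-TZVP//B3LYP-D3(BJ)/def2-SVP in the gas phase, in electronic energy, above the complex of the two partners.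

As for the overall shape of the profile, the path has a single stage.

Return now to the same two pairs of atoms, C9 with C1 and O2 with C6: at 76% of the stretch of the path in which the bonds change, the electronic energy at B3LYP-D3(BJ)/def2-SVP in the gas phase is 8.4 kcal/mol below the complex of the two partners, with C9-C1 at 1.63 Å (bond order 0.89), O2-C6 at 1.95 Å (0.65).

At 76% of that stretch the path is not yet at its end: the energy there lies 29.3 kcal/mol above the minimum at the product end of the path. The calculation gives a reaction energy of -37.7 kcal/mol at B3LYP-D3(BJ)/def2-SVP in the gas phase, in electronic energy, between the minima at the two ends of the path. With the geometries unchanged, a better level, ωB97M-V/def2-TZVP, gives this step a reaction energy of -47.1 kcal/mol.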